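The reactant `COC(=O)C[C:5]1([C:8](=[O:1])[N-:4][O:2][C:3](C)=O)CCC1` is an anion with its formal negative charge on N4. The molecule holds a four-membered carbon ring. One ring carbon, C5, bears two substituents: a methylene group that leads on to a methyl ester, and the carbonyl carbon C8, which carries O1 as its doubly bonded oxygen. C8 is also bonded to N4, and N4 is bonded to O2. O2 in turn belongs to an acetyl ester: it is singly bonded to C3, the carbonyl carbon of that group, which bears a methyl group. N4 therefore has C8 and O2 as its two neighbours, and C5 has no bond to nitrogen.

The whole step as drawn is `COC(=O)C[C:5]1([C:8](=[O:1])[N-:4][O:2][C:3](C)=O)CCC1>>COC(=O)C[C:5]1([N:4]=[C:8]=[O:1])CCC1.C[C:3](=O)[O-:2]`. The step drawn here, read from left to right, is a Lossen rearrangement of an O-acyl hydroxamate anion to an isocyanate and a carboxylate ion.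

Comparing the two sides atom by atom, C5-N4 forms, C5-C8 breaks and N4-O2 breaks, so C5 trades its carbon neighbour C8 for nitrogen, and O2 leaves with C3 as the carboxylate ion. C8-N4 rises to a double bond, and C8 ends up bonded only to N4 and O1. On the right, O2 carries the formal negative charge and N4 carries none. Both the ring and the methyl ester appear unchanged on the right.

The setting, unless another is named: electronic energy, B3LYP-D3(BJ)/ma-def2-SVP (with p functions on hydrogen), a conductor-like polarizable continuum model of water, with a barrier measured from the minimum at the reactant end of the path; the geometries were optimised in that medium too. By bond order is meant the Wiberg bond order in the IAO basis. The atoms to watch along the climb are N4, O2 and C5. 27% of the way along the stretch of the path in which the bonds change, the electronic energy at B3LYP-D3(BJ)/ma-def2-SVP (with p functions on hydrogen) in a conductor-like polarizable continuum model of water lies 23.4 kcal/mol above the minimum at the reactant end of the path; C5-N4 measures 2.20 Å (bond order 0.14), C5-C8 measures 1.66 Å (0.72), N4-O2 measures 1.99 Å (0.48).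

Where does the transition state lie? The transition state is reached at 38% of the stretch of the path in which the bonds change. How high does the energy stand there? In the calculation, the climb to it is a barrier of 26.4 kcal/mol at B3LYP-D3(BJ)/ma-def2-SVP (with p functions on hydrogen) in a conductor-like polarizable continuum model of water, in electronic energy, above the minimum at the reactant end of the path. The same climb comes out as a barrier of 30.7 kcal/mol at ωB97M-V/def2-TZVP//B3LYP-D3(BJ)/ma-def2-SVP (with p functions on hydrogen) in a conductor-like polarizable continuum model of water, in electronic energy, above the minimum at the reactant end of the path. How far have the three bonds come at that point? At the transition state the three forming and breaking bonds stand, on average, at 47% of their change in bond order; under 40% counts as early and over 60% as late, so it is central; the per cent of the stretch measures something else, the place on the way. Which has come further there, C5-N4 or N4-O2? At the transition state, C5-N4 is less advanced than N4-O2. And how does N4-O2 stand against C5-C8? N4-O2 is further along than C5-C8 at the transition state.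

Then attention turns to C5, the carbon that exchanges C8 for N4. 74% of the way along the stretch of the path in which the bonds change, the electronic energy at B3LYP-D3(BJ)/ma-def2-SVP (with p functions on hydrogen) in a conductor-like polarizable continuum model of water lies 0.6 kcal/mol below the minimum at the reactant end of the path; C5-N4 measures 1.69 Å (bond order 0.71), C5-C8 measures 2.05 Å (0.13), N4-O2 measures 2.58 Å (0.01). At 74% of that stretch the path is not yet at its end: the energy there lies 36.7 kcal/mol above the minimum at the product end of the path. The calculation assigns the step a -37.3 kcal/mol reaction energy at B3LYP-D3(BJ)/ma-def2-SVP (with p functions on hydrogen) in a conductor-like polarizable continuum model of water, in electronic energy, between the minima at the two ends of the path.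

Do C5-N4 and N4-O2 change in step along the path, or does one of them run ahead of the other? Along the path C5-N4 lags behind N4-O2. N4-O2 has made half of its change by 28% of the stretch of the path in which the bonds change, and C5-N4 has made half of its change by 56% of that stretch. Along the path the bonds change in one stage.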